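`CC(C)/[CH:3]=[S+:5]/[O-:4].C[C:9]#[C:1]Br>>CC(C)[C@@H:3]1[S:5][O:4][C:1](Br)=[C:9]1C`

`COC/[CH:3]=[S+:5]/[O-:4].C[C:9]#[C:1]Br>>COC[C@@H:3]1[S:5][O:4][C:1](Br)=[C:9]1C`

Read from left to right, both reactions drawn here are of one class: each is a 1,3-dipolar cycloaddition of a sulfine (a thiocarbonyl oxide) to an alkyne.

Same in both the isopropyl member and the methoxymethyl member: the alkyne partner and the sulfine core. The alkyne has a methyl group on C9, a bromine on C1, and a triple bond C9-C1. The sulfine is a three-atom unit: C3 is double-bonded to S5, and S5 is bonded to O4, with a formal plus on S5 and a formal minus on O4. C3 also carries one hydrogen and one carbon substituent. Two bonds form, C3-C9 and O4-C1. As drawn, C3-S5 drops to a single bond, C9-C1 goes from triple to double, and no bond breaks. The one change is the substituent on C3. The isopropyl member has an isopropyl group there, joined through its central carbon; the methoxymethyl member has a methoxymethyl group, joined through its methylene carbon, which bears the ether oxygen. In both, the group sits directly on C3, an atom that gains a bond. Each product is a neutral five-membered ring running C3, S5, O4, C1, C9, with a double bond between C1 and C9, bromine on C1, methyl on C9, and the varied group on C3, a stereocentre as drawn.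

For either member a barrier is the height above the separated molecules; a gap is called only where it is larger than 1.0 kcal/mol; each structure is the one optimised at B3LYP-D3(BJ)/def2-SVP, whatever the level of its energy; the barriers are told in electronic energy, in the gas phase.

The isopropyl member's barrier stands at 14.0 kcal/mol and the methoxymethyl member's at 14.2 kcal/mol at B3LYP-D3(BJ)/def2-SVP; the gap, 0.2 kcal/mol, is too close to call.

At ωB97M-V/def2-TZVP, the isopropyl member has a barrier of 24.1 kcal/mol and the methoxymethyl member one of 25.7 kcal/mol, a gap of 1.6 kcal/mol with the isopropyl member as the lower.

The barriers move by +10.1 kcal/mol for the isopropyl member and by +11.5 kcal/mol for the methoxymethyl member between B3LYP-D3(BJ)/def2-SVP and ωB97M-V/def2-TZVP: the gap (the methoxymethyl member's barrier less the isopropyl member's) goes from +0.2 kcal/mol to +1.6 kcal/mol and so moves by 1.4 kcal/mol.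

Among 562 counted pairs that 457 reactions of the class form, the same change of level moves a barrier by 10.3 kcal/mol in the median and a pair's gap by 0.5 kcal/mol, sizes without sign; eight of ten gaps move by 1.1 kcal/mol or less; among the 276 pairs with a called gap at B3LYP-D3(BJ)/def2-SVP the order is the same at ωB97M-V/def2-TZVP for 214, the other way round for none and too close to call for 62; the count holds this pair too.

When a further pair of the class is taken up, the estimate of the gap at ωB97M-V/def2-TZVP is the gap at B3LYP-D3(BJ)/def2-SVP, to within 1.1 kcal/mol in eight cases of ten; a single barrier is another matter: its median move, 10.3 kcal/mol, is at least twice the gap's, 0.5 kcal/mol; what is counted is how the change of level carries through a pair, not the error of either level.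

Here the gap moves by 1.4 kcal/mol and so lies beyond the 1.1 kcal/mol that eight of ten keep; at B3LYP-D3(BJ)/def2-SVP the two are too close to call; at ωB97M-V/def2-TZVP the isopropyl member has the lower barrier.

How often such an estimate holds was counted on some computed cases of the class; for further cases it may hold less often.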